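`CO/[CH:8]=[CH:1]/[CH:9]=[CH:6]/C.C/[CH:4]=[CH:5]/[N+](=O)[O-]`

Let us begin with the bonds. C6-C4 forms and C8-C5 forms, so a ring of six carbons closes. C1-C8 drops to a single bond, C6-C9 drops to a single bond, C4-C5 drops to a single bond, and C9-C1 rises to a double bond. On the board we have `CO/[CH:8]=[CH:1]/[CH:9]=[CH:6]/C.C/[CH:4]=[CH:5]/[N+](=O)[O-]>>CO[C@H:8]1[CH:1]=[CH:9][C@@H:6](C)[C@@H:4](C)[C@@H:5]1[N+](=O)[O-]`. The diene `C/[CH:6]=[CH:9]/[CH:1]=[CH:8]/OC` carries the methoxy group on C8 and a methyl group on C6; its partner `C/[CH:4]=[CH:5]/[N+](=O)[O-]` carries a methyl group on C4 and the nitro group on C5.

The saddle point of this step is the exo one, and there the reacting atoms form a ring of six atoms. We have one set of structures: the saddle point and the minima on both sides, optimised at B3LYP-D3(BJ)/def2-SVP in the gas phase. Every other level is a single point on those structures. How high is the barrier at each level? What reaction energy does each level give? And how far does each barrier stand from the one at the level of the geometry?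

Energies are given in electronic energy at B3LYP-D3(BJ)/def2-SVP in the gas phase, unless something else is named, and a barrier is counted from the separated molecules. We start from the level that found the structures. For the exo saddle point the calculation gives a 6.3 kcal/mol barrier in electronic energy above the separated molecules at B3LYP-D3(BJ)/def2-SVP in the gas phase. The next name drops the dispersion term. Reaching the same saddle point now means crossing a 17.9 kcal/mol barrier in electronic energy above the separated molecules at B3LYP/def2-SVP//B3LYP-D3(BJ)/def2-SVP in the gas phase. The name after that restores the term and changes the basis set. Here the ring closure faces an 11.2 kcal/mol barrier in electronic energy above the separated molecules at B3LYP-D3(BJ)/def2-TZVP//B3LYP-D3(BJ)/def2-SVP in the gas phase. Then comes another method on that basis set. The ring closure now meets a 9.0 kcal/mol barrier in electronic energy above the separated molecules at PBE0-D3(BJ)/def2-TZVP//B3LYP-D3(BJ)/def2-SVP in the gas phase. The last two names share one method on two basis sets. One places the saddle point at a 10.5 kcal/mol barrier in electronic energy above the separated molecules at ωB97X-D/def2-SVP//B3LYP-D3(BJ)/def2-SVP in the gas phase, the other at a 12.4 kcal/mol barrier in electronic energy above the separated molecules at ωB97X-D/6-311+G(d,p)//B3LYP-D3(BJ)/def2-SVP in the gas phase.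

Now the product side. Forming `CO[C@H]1C=C[C@@H](C)[C@@H](C)[C@@H]1[N+](=O)[O-]` from the diene and its partner comes with a reaction energy of -38.2 kcal/mol in electronic energy between the separate, relaxed molecules of the two sides at B3LYP-D3(BJ)/def2-SVP in the gas phase. The same step carries a reaction energy of -27.0 kcal/mol in electronic energy between the separate, relaxed molecules of the two sides at B3LYP/def2-SVP//B3LYP-D3(BJ)/def2-SVP in the gas phase and a reaction energy of -31.0 kcal/mol in electronic energy between the separate, relaxed molecules of the two sides at B3LYP-D3(BJ)/def2-TZVP//B3LYP-D3(BJ)/def2-SVP in the gas phase. It also carries a reaction energy of -41.0 kcal/mol in electronic energy between the separate, relaxed molecules of the two sides at PBE0-D3(BJ)/def2-TZVP//B3LYP-D3(BJ)/def2-SVP in the gas phase. The last two names give a reaction energy of -46.2 kcal/mol in electronic energy between the separate, relaxed molecules of the two sides at ωB97X-D/def2-SVP//B3LYP-D3(BJ)/def2-SVP in the gas phase and a reaction energy of -42.8 kcal/mol in electronic energy between the separate, relaxed molecules of the two sides at ωB97X-D/6-311+G(d,p)//B3LYP-D3(BJ)/def2-SVP in the gas phase.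

Back to the barrier, name by name. We start with the pair that differs in one term: at B3LYP-D3(BJ)/def2-SVP, in electronic energy, the D3(BJ) dispersion term lowers the barrier, counted from the separated molecules, by 11.5 kcal/mol. Next on the board, for the same saddle point, set against B3LYP-D3(BJ)/def2-SVP, B3LYP-D3(BJ)/def2-TZVP//B3LYP-D3(BJ)/def2-SVP raises the barrier, counted from the separated molecules, by 4.8 kcal/mol, both in electronic energy in the gas phase. For the other method on that basis set, set against B3LYP-D3(BJ)/def2-SVP, PBE0-D3(BJ)/def2-TZVP//B3LYP-D3(BJ)/def2-SVP raises the barrier, counted from the separated molecules, by 2.7 kcal/mol, both in electronic energy in the gas phase. Then the first of the last two names: set against B3LYP-D3(BJ)/def2-SVP, ωB97X-D/def2-SVP//B3LYP-D3(BJ)/def2-SVP raises the barrier, counted from the separated molecules, by 4.1 kcal/mol, both in electronic energy in the gas phase. And the second: set against B3LYP-D3(BJ)/def2-SVP, ωB97X-D/6-311+G(d,p)//B3LYP-D3(BJ)/def2-SVP raises the barrier, counted from the separated molecules, by 6.0 kcal/mol, both in electronic energy in the gas phase.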